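The bonds to be made and broken can be read from the reaction `CO[c:2]1o[cH:3][cH:6][cH:4]1.C1COC([CH:9]=[O:7])O1>>CO[C@:2]12O[C@H:3]([CH:6]=[CH:4]1)[O:7][C@H:9]2C1OCCO1`. C2-C9 and C3-O7 form, and nothing in the drawing comes apart. C9-O7 drops to a single bond, C2-C4 drops to a single bond, C6-C3 drops to a single bond, and C4-C6 rises to a double bond. C2 carries the methoxy group and C3 carries a hydrogen, and the ring oxygen stands between them. C9 is the aldehyde carbon and O7 is its oxygen.

The step drawn here, read from left to right, is a hetero-Diels-Alder reaction of a diene with a heterodienophile.

Where was the geometry of this step found? The saddle point and the minima on both sides were optimised at B3LYP-D3(BJ)/def2-SVP in the gas phase. At that saddle point the reacting atoms form a ring of six atoms, and the shape is exo. Every other level here is a single point on those geometries. What does each of them do to the barrier, how high is the barrier at each, and what becomes of the reaction energy?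

Energies are given in electronic energy at B3LYP-D3(BJ)/def2-SVP in the gas phase and a barrier is counted from the separated molecules, unless something else is named.

What happens to the barrier when only the basis set of the geometry's own level is exchanged? With B3LYP-D3(BJ)/def2-SVP as the reference, B3LYP-D3(BJ)/6-31G(d)//B3LYP-D3(BJ)/def2-SVP moves the barrier, counted from the separated molecules, by no more than 1.0 kcal/mol, in electronic energy in the gas phase: the two values count as about the same. With the other basis set, with B3LYP-D3(BJ)/def2-SVP as the reference, B3LYP-D3(BJ)/def2-TZVP//B3LYP-D3(BJ)/def2-SVP gives a barrier, counted from the separated molecules, that is 5.7 kcal/mol higher, in electronic energy in the gas phase.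

What happens when the functional is exchanged as well? Among these levels, with B3LYP-D3(BJ)/def2-SVP as the reference, M06-2X/def2-TZVP//B3LYP-D3(BJ)/def2-SVP gives a barrier, counted from the separated molecules, that is 5.0 kcal/mol higher, in electronic energy in the gas phase. Then, with B3LYP-D3(BJ)/def2-SVP as the reference, ωB97M-V/def2-TZVP//B3LYP-D3(BJ)/def2-SVP gives a barrier, counted from the separated molecules, that is 3.7 kcal/mol higher, in electronic energy in the gas phase. And then, with B3LYP-D3(BJ)/def2-SVP as the reference, ωB97X-D/6-311+G(d,p)//B3LYP-D3(BJ)/def2-SVP gives a barrier, counted from the separated molecules, that is 5.0 kcal/mol higher, in electronic energy in the gas phase.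

What, then, are the barriers themselves? With the saddle point and the minima on both sides kept as optimised at B3LYP-D3(BJ)/def2-SVP, the barrier in electronic energy above the separated molecules in the gas phase comes to 17.9 kcal/mol at B3LYP-D3(BJ)/def2-SVP, 16.9 kcal/mol at B3LYP-D3(BJ)/6-31G(d), 23.6 kcal/mol at B3LYP-D3(BJ)/def2-TZVP, 22.9 kcal/mol at M06-2X/def2-TZVP, 21.6 kcal/mol at ωB97M-V/def2-TZVP and 22.9 kcal/mol at ωB97X-D/6-311+G(d,p).

Now the reaction energies, in the same order of levels. The geometry's own level gives a -1.4 kcal/mol reaction energy at B3LYP-D3(BJ)/def2-SVP in the gas phase, in electronic energy, between the separate, relaxed molecules of the two sides. One exchange of basis set gives a -2.9 kcal/mol reaction energy at B3LYP-D3(BJ)/6-31G(d)//B3LYP-D3(BJ)/def2-SVP in the gas phase, in electronic energy, between the separate, relaxed molecules of the two sides. The other gives a 4.7 kcal/mol reaction energy at B3LYP-D3(BJ)/def2-TZVP//B3LYP-D3(BJ)/def2-SVP in the gas phase, in electronic energy, between the separate, relaxed molecules of the two sides. With the other functionals, the calculation has a -2.7 kcal/mol reaction energy at M06-2X/def2-TZVP//B3LYP-D3(BJ)/def2-SVP in the gas phase, in electronic energy, between the separate, relaxed molecules of the two sides. Next comes a -4.8 kcal/mol reaction energy at ωB97M-V/def2-TZVP//B3LYP-D3(BJ)/def2-SVP in the gas phase, in electronic energy, between the separate, relaxed molecules of the two sides. The set closes with a -1.8 kcal/mol reaction energy at ωB97X-D/6-311+G(d,p)//B3LYP-D3(BJ)/def2-SVP in the gas phase, in electronic energy, between the separate, relaxed molecules of the two sides.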